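`CO[C:4]1=[CH:5][CH:8]=[CH:3]CC1.CC(=O)[C:2]#[CH:7]`

Start with what you can read off the drawing, before any energy. A methoxy group sits on C4, which is one end of the two conjugated double bonds in the six-membered ring. The other end of that unit is C3, which carries a hydrogen and is joined to a ring methylene. On the other partner, an acetyl group sits on C2, one carbon of the triple bond, and C7, the other carbon, carries a hydrogen. So each partner has its group on a carbon that is about to react.

Here is the reaction as drawn: `CO[C:4]1=[CH:5][CH:8]=[CH:3]CC1.CC(=O)[C:2]#[CH:7]>>CO[C@:4]12CC[C@H:3]([CH:8]=[CH:5]1)[CH:7]=[C:2]2C(C)=O`.

The step drawn here, read from left to right, is a Diels-Alder reaction with an alkyne as the dienophile.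

Turning an acyl group about its bond to the alkyne carbon can give more than one saddle point, and only one of them is given here, so its barrier is not shown to be the lowest; in a check of twelve reactions of ester and ketone alkynes (b3lyp-d3bj with def2-svp, three starts each, one group turned) two or three were found, the next about as high as the lowest on ten.

Which bonds change? Two bonds form, C4-C2 and C3-C7, and the reacting atoms make a ring of six at the transition state. C4-C5 and C8-C3 drop to single bonds, C5-C8 rises to a double bond, and the triple bond C2-C7 ends as a double bond.

How high a barrier would you guess from the structures alone? The forecaster reasoned that the ring would hold the diene ready, at no conformational cost. It reasoned that the methoxy and acetyl groups should narrow the frontier gap. It also thought that an alkyne would be a somewhat more reluctant partner than an alkene, and that the diene carbons would have to pyramidalize toward the bridged framework. It concluded that this locked pair should sit below a bare diene and alkene. And the overall energy? The forecaster reasoned that the step would trade two pi bonds for two sigma bonds, and that this should make it strongly downhill. It expected the bridged bicycle and the lost conjugation of the methoxy diene to temper that.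

Now fix the terms: the level is ωB97M-V/def2-TZVP//B3LYP-D3(BJ)/def2-SVP in the gas phase, the energies are given in electronic energy and a barrier is counted from the separated molecules, unless something else is named. The calculation gives a barrier that comes to 15.8 kcal/mol above the separated molecules, in electronic energy at ωB97M-V/def2-TZVP//B3LYP-D3(BJ)/def2-SVP in the gas phase. The blind forecast of 16.0 kcal/mol for the barrier in electronic energy above the separated molecules at ωB97M-V/def2-TZVP//B3LYP-D3(BJ)/def2-SVP in the gas phase proved 0.2 kcal/mol too high, which counts as a hit.

From where do you count, though? The separated molecules are one zero, and the complex of the two partners is another. Take that second zero, and the same saddle point carries a barrier that comes to 21.2 kcal/mol above the complex of the two partners, in electronic energy at ωB97M-V/def2-TZVP//B3LYP-D3(BJ)/def2-SVP in the gas phase. How far apart do the two zeros lie? Counted from the complex of the two partners the barrier in electronic energy at B3LYP-D3(BJ)/def2-SVP in the gas phase is 8.1 kcal/mol higher than counted from the separated molecules. One caution: in a basis of this size each partner borrows the other's basis functions once the two are close, which lowers the complex and the transition state by a few kcal/mol against the separated molecules (basis-set superposition).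

Now keep the geometries as they stand and change the method. With the saddle point and the minima on both sides kept as optimised at B3LYP-D3(BJ)/def2-SVP, the barrier in electronic energy above the separated molecules in the gas phase comes to 7.0 kcal/mol at B3LYP-D3(BJ)/def2-SVP, 10.7 kcal/mol at B3LYP-D3(BJ)/def2-TZVP, 13.5 kcal/mol at M06-2X/6-311+G(d,p), 15.2 kcal/mol at M06-2X/def2-TZVP and 15.8 kcal/mol at ωB97M-V/def2-TZVP. Take three of these steps one at a time, each against the level of the geometry. From B3LYP-D3(BJ)/def2-SVP to B3LYP-D3(BJ)/def2-TZVP//B3LYP-D3(BJ)/def2-SVP the barrier, counted from the separated molecules, rises by 3.7 kcal/mol; both barriers are in electronic energy in the gas phase. From B3LYP-D3(BJ)/def2-SVP to M06-2X/6-311+G(d,p)//B3LYP-D3(BJ)/def2-SVP the barrier, counted from the separated molecules, rises by 6.5 kcal/mol; both barriers are in electronic energy in the gas phase. From B3LYP-D3(BJ)/def2-SVP to M06-2X/def2-TZVP//B3LYP-D3(BJ)/def2-SVP the barrier, counted from the separated molecules, rises by 8.2 kcal/mol; both barriers are in electronic energy in the gas phase.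

Last come the solvent models. Take acetonitrile: going from the gas phase to a conductor-like polarizable continuum model of acetonitrile at B3LYP-D3(BJ)/def2-SVP, in electronic energy, moves the barrier, counted from the separated molecules, by 0.1 kcal/mol: the two values count as about the same. The second model of it adds this: going from the gas phase to the SMD (solvation model based on density) continuum model of acetonitrile at B3LYP-D3(BJ)/def2-SVP, in electronic energy, moves the barrier, counted from the separated molecules, by 0.8 kcal/mol: the two values count as about the same. Toluene comes next: going from the gas phase to a conductor-like polarizable continuum model of toluene at B3LYP-D3(BJ)/def2-SVP, in electronic energy, moves the barrier, counted from the separated molecules, by 0.2 kcal/mol: the two values count as about the same. Its second model closes the series: going from the gas phase to the SMD (solvation model based on density) continuum model of toluene at B3LYP-D3(BJ)/def2-SVP, in electronic energy, raises the barrier, counted from the separated molecules, by 1.2 kcal/mol.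

Where does the step lead?

The step has a -47.0 kcal/mol reaction energy between the separate, relaxed molecules of the two sides, in electronic energy at ωB97M-V/def2-TZVP//B3LYP-D3(BJ)/def2-SVP in the gas phase. The blind forecast of -45.0 kcal/mol for the reaction energy in electronic energy between the separate, relaxed molecules of the two sides at ωB97M-V/def2-TZVP//B3LYP-D3(BJ)/def2-SVP in the gas phase proved 2.0 kcal/mol too high, which counts as a hit. The path has a -41.6 kcal/mol reaction energy between the minima at the two ends of the path, in electronic energy at ωB97M-V/def2-TZVP//B3LYP-D3(BJ)/def2-SVP in the gas phase. The path also shows a -38.6 kcal/mol reaction energy between the minima at the two ends of the path, in electronic energy at B3LYP-D3(BJ)/def2-SVP in the gas phase.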